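`c1c(Cl)c(cc(c1F)-n1[n:1][n:8]c2c(C(=O)OCC)c(SC)nn2c1=O)OC#CC.[CH3:7][Br:3]`

A: The forecaster thought of the in-plane lone pair on ring nitrogen N8 as soon as it saw the structures.

B: Which structures?

A: This step, as drawn: `c1c(Cl)c(cc(c1F)-n1[n:1][n:8]c2c(C(=O)OCC)c(SC)nn2c1=O)OC#CC.[CH3:7][Br:3]>>n1n2c([n+:8]([CH3:7])[n:1]n(c2=O)-c2cc(OC#CC)c(cc2F)Cl)c(C(OCC)=O)c1SC.[Br-:3]`. The step is a displacement of halide from an alkyl halide by a pyridine-type nitrogen. N8-C7 forms and C7-Br3 breaks.

B: What did it make of that lone pair?

A: The forecaster judged N8 a poor nucleophile. To the forecaster its ring was electron-poor from the carbonyl group and the aryl group on the nitrogen between that carbonyl and N1. It thought the fused pyrazole bearing the ester group would add to that. The forecaster assumed the methylthio group was too weak a donor and too remote to matter.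

B: And the two partners as a pair?

A: The forecaster reasoned that a neutral pair giving charge-separated ions should be strongly disfavoured. It concluded that the lone pair was much less available than in pyridine. It expected a barrier clearly above that of a simple pyridine with bromomethane.

B: Did it allow for any relief?

A: It thought the large conjugated system would spread the positive charge.

B: What did it picture for the transition state?

A: The forecaster pictured a late transition state. It expected the carbon-bromine bond to be stretched well beyond its normal length. It also expected the forming nitrogen-carbon bond to be somewhat longer than the final one.

B: Now the calculation. How high is the climb?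

A: The origin of geometries and energies is the neural network potential OrbMol v2. Throughout, the measure is gas-phase free energy (1 atm, 298 K, low modes treated after Grimme), from the complex of both partners, if nothing else is said. The calculation shows a barrier that comes to 45.2 kcal/mol. The blind forecast of 35.0 kcal/mol for the barrier lies 10.2 kcal/mol under the calculated value. One initial conformer lies behind the barrier.

B: What does the saddle point look like?

A: Its geometry has an angle N8-C7-Br3 of 177° at the saddle point. For what comes next, GFN2-xTB gave both the charges and the Wiberg bond orders. The two reacting bonds appear as C7-Br3 with a bond order of 0.33 in the transition structure and N8-C7 with a bond order of 0.57. Inside the ring sits N1-N8 with a bond order of 1.45.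

B: And the charge on the two partners?

A: The substrate has given up charge at the transition state, and the bromomethane has taken up charge at the transition state.

B: Now the lengths. What about the bond that breaks?

A: The optimised structures show C7-Br3 of length 1.94 Å at the path's reactant end and C7-Br3 at 2.60 Å in the transition state. The guess of 2.50 Å for C7-Br3 is 0.10 Å shorter than the calculated value.

B: And the bond that forms?

A: The computed structures have N8-C7 measuring 1.47 Å in the path's last minimum and N8-C7 at 1.81 Å in the transition structure. The guess of 1.95 Å for N8-C7 is 0.14 Å longer than the calculated value. The potential mimics ωB97M-V in def2-TZVPD.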